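On the sulfur partner, `COC/[CH:4]=[S+:3]/[O-:5]`, the carbon C4 carries one hydrogen and a methoxymethyl group, so a methylene stands between C4 and the ether oxygen. C4 is double-bonded to S3, and S3 carries O5; as drawn, S3 has a positive formal charge and O5 a negative one. The methoxymethyl group stands trans to O5 across that double bond, and the hydrogen on C4 stands cis to O5.

The other partner, `C[C:2]#[C:9]Br`, is an alkyne with its triple bond between C2 and C9. C2 carries a methyl group and C9 carries a bromine atom, so neither end of the triple bond has a hydrogen.

The whole change is drawn as `COC/[CH:4]=[S+:3]/[O-:5].C[C:2]#[C:9]Br>>COC[C@H:4]1[S:3][O:5][C:2](C)=[C:9]1Br`. C4-C9 forms, joining the carbon with the methoxymethyl group to the carbon with the bromine, and O5-C2 forms, joining the oxygen to the carbon with the methyl group. In the same step C4-S3 drops to a single bond and C9-C2 goes from a triple to a double bond.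

The product, `COC[C@H:4]1[S:3][O:5][C:2](C)=[C:9]1Br`, is a five-membered ring of three carbons, one sulfur and one oxygen, and neither heteroatom carries a formal charge in it. Going round the ring, the order is S3, O5, C2, C9, C4, and back to S3. The methyl group stands on C2, which is bonded to O5 and double-bonded to C9. The bromine stands on C9, the other end of that double bond. C4 is now a saturated ring carbon with its hydrogen and its methoxymethyl group, and it is drawn as a single stereocentre. The ether oxygen stays in the side chain, outside the ring.

For this reaction's class there is a card, counted over 39 reactions that we computed ourselves; as drawn, each is a 1,3-dipolar cycloaddition of a sulfine (a thiocarbonyl oxide) to an alkyne, and each has a path that joins its two ends; all of them pair a thiocarbonyl S-oxide with an internal alkyne, and vary in the group trans to the oxygen on the thiocarbonyl S-oxide's hydrogen-bearing carbon and in the group on the triple bond across from the methyl group; this reaction, of which the same holds, is not among them. A barrier counts from the separated molecules; all energies are electronic, at ωB97M-V/def2-TZVP//B3LYP-D3(BJ)/def2-SVP in the gas phase. From 17.9 kcal/mol to 24.1 kcal/mol run the middle eight tenths of the card's barriers; their median, 21.2 kcal/mol, is what the card estimates for this reaction. As an estimate for a member left out, the median of the others has a mean absolute error of 2.0 kcal/mol; for 49% of the members it lies within two kcal/mol. Computed for this reaction itself, the barrier is 19.3 kcal/mol. That lies inside the span of the card's middle eight tenths. At 1.9 kcal/mol too high, the estimate's miss is about as large as the card's mean error of 2.0 kcal/mol. At the saddle point, for C4-C9 eight of ten of the card's reactions have 2.16 Å to 2.31 Å; their median, the estimate, is 2.28 Å, and the calculation gives 2.29 Å, 0.01 Å from it; for O5-C2 eight of ten of the card's reactions have 2.09 Å to 2.28 Å; their median, the estimate, is 2.20 Å, and the calculation gives 2.21 Å, 0.01 Å from it. C4-C9 is the longer of the two forming bonds in the card's estimate and in the calculation alike. Judged by how far the bond changes have come, the transition state is early.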